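Groups at the reacting atoms, straight off the drawing: `[CH3:8][OH:7].c1cncc([C:6](C2CC2)=[O:9])c1>>[CH2:8]=[O:7].c1cncc([C@@H:6](C2CC2)[OH:9])c1`. The step drawn here, read from left to right, is an uncatalysed transfer of two hydrogens from an alcohol to a carbonyl group.

The alcohol is methanol, `[CH3:8][OH:7]`. Its carbon, C8, carries O7 and three hydrogens, one of them the named H8, and O7 carries the named H7. This partner has nothing beyond those atoms: no alkyl group and no ring. The carbonyl partner is the ketone `[O:9]=[C:6](c1cccnc1)C1CC1`. Its carbonyl carbon, C6, is double-bonded to O9 and carries two ring groups, and neither C6 nor O9 bears a hydrogen as drawn. One group is a cyclopropyl group. The other is a pyridine ring, and one ring carbon lies between its point of attachment and the ring nitrogen. The cyclopropyl ring has three carbons; the pyridine ring has six atoms, five carbons and one nitrogen. Both rings stay as drawn on the two sides of the arrow, and none of their bonds is among those that change.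

Now the bonds. On the methanol side, H8-C8 breaks and O7-H7 breaks. On the ketone side, H8-C6 forms and H7-O9 forms. Each named hydrogen keeps to its kind of atom: H8 is bonded to carbon on both sides of the arrow, H7 to oxygen on both sides. C8-O7 rises to a double bond, and C6-O9 drops to a single bond. New on the right are formaldehyde, `C=O`, and the secondary alcohol `[OH:9][C@@H:6](c1cccnc1)C1CC1`, whose C6 is now a drawn stereocentre bearing a hydrogen, a hydroxyl group and both ring groups.

B3LYP-D3(BJ)/def2-SVP for energies, geometries and harmonic frequencies alike, ideal gases at 298.15 K and 1 atm each; in this class two molecules meet at the saddle point, and barriers count from the separated molecules. Added here are the changes in zero-point energy and thermal enthalpy and the entropy term, which is minus the temperature times the change in entropy. In electronic energy 25.4 kcal/mol, in free energy 34.5 kcal/mol: this reaction's correction comes to +9.1 kcal/mol. Two molecules become one unit at the saddle point, so free motion turns into vibration: the entropy term alone comes to +12.9 kcal/mol. 91 reactions counted for the class: a median correction of +9.7 kcal/mol, four in five between +8.9 kcal/mol and +10.4 kcal/mol; here it lies inside that range. Among these reactions a correction of +9.7 kcal/mol brought the electronic barrier to the one in free energy, within a margin of 0.8 kcal/mol, in at least four cases in five. For this reaction the sum is 35.1 kcal/mol, the computed barrier 34.5 kcal/mol: a gap of 0.6 kcal/mol, inside the margin. B3LYP-D3(BJ)/def2-SVP puts this step's electronic barrier too low: on the same geometries ωB97M-V/def2-TZVP gives 34.2 kcal/mol.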